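`CC(C)[N:9]([CH:8]=[O:6])[CH3:4]`

C4-O6 has to be made and N9-C4 has to be broken in the reaction `CC(C)[N:9]([CH:8]=[O:6])[CH3:4]>>CC(C)/[N:9]=[CH:8]/[O:6][CH3:4]`. What changes in this step is this: a carbon-oxygen bond forms, a carbon-nitrogen bond breaks, a carbon-nitrogen single bond becomes a double bond and a carbon-oxygen double bond becomes a single bond; the class of this step holds steps that start from one molecule, taken from two public data sets and computed anew, that share one pattern of such changes with it. In the steps of one class the same bonds change and the same ones share an atom; the members have at most 10 non-hydrogen atoms.

What is the starting molecule? It is a formamide. N9 bears three carbon substituents: an isopropyl group through its central carbon, the methyl carbon C4 and the formyl carbon C8. C8 bears one hydrogen and a double bond to O6, and O6 bears nothing else.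

Where does the methyl group go? C4 passes from N9 to O6, between two atoms that both stand on C8. At the saddle point the reacting atoms C4, O6, C8 and N9 form a ring of four atoms.

What is the product? It is an imidate. N9-C8 rises to a double bond and C8-O6 drops to a single bond. N9 now bears the isopropyl group and the double bond to C8, and O6 bears the methyl group. As drawn, the isopropyl group and O6 stand on opposite sides of the new double bond.

The geometries come from B3LYP-D3(BJ)/def2-SVP; the barriers, electronic energies in the gas phase, count from the minimum at the reactant end of the path. At B3LYP-D3(BJ)/def2-SVP this step's barrier is 73.9 kcal/mol, at ωB97M-V/def2-TZVP 75.3 kcal/mol: a move by +1.4 kcal/mol. In its class, 122 steps computed alike, the same change comes to -1.3 kcal/mol in the median and to between -2.6 kcal/mol and +2.0 kcal/mol in eight of ten: this step lies inside that span. A median move of -1.3 kcal/mol is less than the scatter around it: the allowance counts for more than the median; what carries over to a next step computed alike is the barrier at B3LYP-D3(BJ)/def2-SVP plus the class's median, with an allowance of 3.3 kcal/mol, as an estimate of the barrier at ωB97M-V/def2-TZVP: it held in eight of ten or more of these steps. On this step itself the barrier at B3LYP-D3(BJ)/def2-SVP lies 1.4 kcal/mol from the one at ωB97M-V/def2-TZVP; the median added brings it to 72.6 kcal/mol, 2.7 kcal/mol away: within the allowance; here the barrier at B3LYP-D3(BJ)/def2-SVP taken as it is lies nearer than the sum. The 122 steps counted include this step.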